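Let us start with what is drawn on the board, `C/[CH:1]=[C:8](/C)[N:9]=[C:2]=[CH:7]N`. C1 carries a methyl group and a hydrogen, and it is double-bonded to C8, which carries the other methyl group. C8 is bonded to N9. N9 is double-bonded to C2, and C2 is double-bonded to C7, so C2 bears no substituent at all. C7 holds a hydrogen and the amino group. The chain therefore runs C1, C8, N9, C2, C7, and its two ends are the carbon with the methyl group and the carbon with the amino group.

Now the product, `C[CH:1]1[CH:7](N)[C-:2]=[N+:9]=[C:8]1C`. C7-C1 forms, so the chain closes on itself. C8-C1 drops to a single bond, and C8-N9 rises to a double bond. C7-C2 drops to a single bond as well. As drawn, C2 ends with a formal negative charge and N9 with a formal positive one, while the amino group on C7 and the two methyl groups stay where they were. At the saddle point the reacting atoms form a ring of five atoms.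

We have one bond made and a neutral chain turned into a structure drawn with separated charges. How high is the barrier for that closure? Where does the product end lie against the reactant end? And how does the answer depend on the level we ask?

Before any energy goes on the board, we fix our convention: unless something else is named, an energy here is an electronic energy at B3LYP-D3(BJ)/def2-SVP in the gas phase, and a barrier is counted from the minimum at the reactant end of the path. For this closure we write down a barrier in electronic energy above the minimum at the reactant end of the path at B3LYP-D3(BJ)/def2-SVP in the gas phase that comes to 49.4 kcal/mol. The two ends of the path are separated by a reaction energy of 38.5 kcal/mol in electronic energy between the minima at the two ends of the path at B3LYP-D3(BJ)/def2-SVP in the gas phase.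

We keep these structures and take the other levels as single points, one name at a time. We begin with the closest relative in name, where going from B3LYP-D3(BJ)/def2-SVP to B3LYP/def2-SVP//B3LYP-D3(BJ)/def2-SVP, in electronic energy in the gas phase, raises the barrier, counted from the minimum at the reactant end of the path, by 2.2 kcal/mol. Its product end gives a reaction energy of 40.8 kcal/mol in electronic energy between the minima at the two ends of the path at B3LYP/def2-SVP//B3LYP-D3(BJ)/def2-SVP in the gas phase.

Next on the board, going from B3LYP-D3(BJ)/def2-SVP to M06-2X/def2-TZVP//B3LYP-D3(BJ)/def2-SVP, in electronic energy in the gas phase, raises the barrier, counted from the minimum at the reactant end of the path, by 4.0 kcal/mol. For the two minima there we note a reaction energy of 36.9 kcal/mol in electronic energy between the minima at the two ends of the path at M06-2X/def2-TZVP//B3LYP-D3(BJ)/def2-SVP in the gas phase.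

For the remaining name, going from B3LYP-D3(BJ)/def2-SVP to ωB97M-V/def2-TZVP//B3LYP-D3(BJ)/def2-SVP, in electronic energy in the gas phase, moves the barrier, counted from the minimum at the reactant end of the path, by 0.4 kcal/mol, which counts as about the same. Beside it stands a reaction energy of 31.5 kcal/mol in electronic energy between the minima at the two ends of the path at ωB97M-V/def2-TZVP//B3LYP-D3(BJ)/def2-SVP in the gas phase.

We close by writing all four barriers in one line: with the saddle point and the minima on both sides kept as optimised at B3LYP-D3(BJ)/def2-SVP, the barrier in electronic energy above the minimum at the reactant end of the path in the gas phase comes to 49.4 kcal/mol at B3LYP-D3(BJ)/def2-SVP, 51.6 kcal/mol at B3LYP/def2-SVP, 53.4 kcal/mol at M06-2X/def2-TZVP and 49.0 kcal/mol at ωB97M-V/def2-TZVP.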